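Here is the drawing: `c1c(ccnc1)C[N:1](CC(=O)OC(C)(C)C)Cc1ccc(cc1)Cl.[CH3:9][Br:6]>>CC(C)(C)OC(=O)C[N@@+:1](Cc1ccncc1)(Cc1ccc(Cl)cc1)[CH3:9].[Br-:6]`. N1 carries three methylene groups: one bears the tert-butyl ester group, one bears a pyridine ring, and one bears a benzene ring with a chlorine on it. C9 carries three hydrogens and Br6. In the product, N1 has four carbons on it and a formal positive charge, and Br6 stands alone as bromide. The new bond is N1-C9, and C9-Br6 breaks.

The step is a halide displacement at carbon by a tertiary amine.

How high is the barrier of this step? Does one number describe it, or does the number depend on the kind of energy and on where the count begins?

For the figures, gas-phase electronic energy is meant, counted from the separate molecules, unless said otherwise. Both geometries and energies were taken from OrbMol v2, which is a neural network potential. The saddle point of this step stands at a barrier of 23.8 kcal/mol in electronic energy above the isolated molecules. The path was traced from one initial conformer.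

Now the kind of energy. The treatment of low modes after Grimme gives each vibration an entropy between that of a harmonic oscillator and that of a free rotor, closer to the rotor the softer the vibration, while zero-point energy and enthalpy stay harmonic. The same saddle point then carries a barrier of 38.1 kcal/mol in free energy (Grimme's treatment of low modes, 298 K, 1 atm) above the separate molecules. In free energy, the barrier from the separated molecules is 14.3 kcal/mol higher than in electronic energy.

Where does the count begin? The substrate and the bromomethane can be taken as separate molecules, or as two partners held together as one unit. The second way of counting gives a barrier of 29.7 kcal/mol in electronic energy above the two partners' complex. Counting from the complex of the two partners instead of the separate molecules puts 5.9 kcal/mol on the electronic barrier. The matching figure in free energy is a barrier of 32.7 kcal/mol in free energy above the two partners' complex. The potential imitates ωB97M-V/def2-TZVPD.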